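The forecaster could see the structures, the medium and which bonds change, and it could see no number of the calculation. The step before it was `NC(CNC([C@H](CC(C)C)NC(=O)[C@H]1[N:8](CC=C1)CCC[CH2:1][Br:6])=O)=O>>C1=CC[N+:8]2([C@@H]1C(N[C@H](C(=O)NCC(=O)N)CC(C)C)=O)CCC[CH2:1]2.[Br-:6]`.

The step is a displacement of bromide by an amine of the same chain, which closes a ring.

What do the structures show? In the reactant N8 belongs to a five-membered ring and carries a chain of four carbons. C1, the terminal carbon of that chain, bears Br6. N8-C1 forms and C1-Br6 breaks. In the product N8 bears a positive charge and belongs to two rings, and Br6 appears as bromide.

How high should the barrier be? The forecaster reasoned that two neutral groups become a cation and an anion, and that the developing ion pair would have nothing around it in the gas phase. It expected this to make the step costly. The forecaster argued that the closure of a five-membered ring should bring proximity, and that a primary C1 should be open to attack. It reasoned that the neighbouring carboxamide should reduce the nucleophilicity of N8 slightly. The forecaster thought the amide hydrogens of the peptide backbone might gather around the departing bromide and stabilise it. It judged that a folded, internally bonded reactant could take back part of that gain. The forecaster reasoned that these effects would balance in a single figure for the barrier.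

How long should the two bonds be at the transition state? The forecaster reasoned that the gas phase would leave the carbon-bromine bond well stretched, and that the new nitrogen-carbon bond would be fairly short.

Now the calculation. The neural network potential OrbMol v2 provided both geometries and energies. Gas-phase electronic energy is meant, measured from the starting minimum.

The closure faces a barrier of 29.0 kcal/mol. The blind guess of 23.0 kcal/mol for the barrier proved 6.0 kcal/mol too low. One starting conformer underlies the barrier.

For the step as a whole, the calculation reports a reaction energy that comes to 1.3 kcal/mol between the path's two minima, with the products together as an ion pair.

The next question concerns the two bonds themselves. Bond orders are of Wiberg's kind, taken from GFN2-xTB. The calculation gives N8-C1 with a bond order of 0.38 in the transition structure and C1-Br6 with a bond order of 0.51.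

What of the lengths? On the nitrogen side the computed geometries hold N8-C1 measuring 1.50 Å at the path's product end and N8-C1 measuring 1.99 Å at the saddle. The guess of 2.02 Å for N8-C1 came out 0.03 Å too long.

On the bromine side the optimised structures have C1-Br6 at 1.95 Å at the reactant end of the path and C1-Br6 measuring 2.54 Å at the saddle. The forecast of 2.55 Å for C1-Br6 proved 0.01 Å too long. The potential approximates ωB97M-V/def2-TZVPD. The uphill reaction energy belongs to the gas phase. A polar solvent stabilises the ammonium and bromide ions, and there such a ring closure runs downhill.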